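The forecaster saw the structures and the bonds that change, and it saw no number of the calculation. The reaction as drawn is `COC(=O)C[N+:5](=[CH2:1])[O-:8].N#C/[CH:7]=[CH:6]\C#N>>COC(=O)C[N:5]1[CH2:1][C@H:7](C#N)[C@H:6](C#N)[O:8]1`. As drawn, from left to right, this step is a 1,3-dipolar cycloaddition of a nitrone to an alkene. Partner A is `[CH2:1]=[N+:5]([O-:8])CC(=O)OC`, which bears C1, N5 and O8, and partner B is `N#C/[CH:7]=[CH:6]\C#N`, which bears C6 and C7.

What do the drawn structures settle? Two new bonds, C1-C7 and O8-C6, close a five-membered ring of C1, N5, O8, C6 and C7. C6 and C7 each carry a cyano group, and N5 bears the chain with the ester group.

What did the forecaster make of this? The forecaster reasoned that the two cyano groups would pull electron density out of the double bond and lower its empty orbital. It reasoned that the main flow of electrons should then run from the filled orbital of partner A into partner B. The forecaster mistakenly judged that this filled orbital would sit mainly on C1, and so took C1 for the nucleophilic end, which in a nitrone is the oxygen, O8. The forecaster reasoned that the imbalance between the forming bonds should stem from partner A alone and should stay moderate. On that reasoning, C1-C7 should be noticeably shorter than O8-C6 at the transition state, with both bonds still long. The forecaster thought the methylene end of partner A open and reactive and partner B a good partner; it reasoned that both should keep the barrier above the complex down. The forecaster concluded that the transition state should be early, since partner B would be so electron-poor and the step so strongly exothermic.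

How does the path run? The path runs in one stage, and the transition state carries a single imaginary frequency of 395i cm-1.

How long are the forming bonds at that point? The optimised structure has a C1-C7 distance of 2.09 Å at the transition state. The forecast of 2.18 Å for C1-C7 came out 0.09 Å too long, which counts as a hit. At the oxygen end of the new ring, the same structure has an O8-C6 distance of 2.06 Å. The forecast of 2.42 Å for O8-C6 came out 0.36 Å too long. The finished ring has a C1-C7 distance of 1.55 Å at the product end of the path and an O8-C6 distance of 1.44 Å.

How high is the climb? Here the level is ωB97M-V/def2-TZVP//B3LYP-D3(BJ)/def2-SVP in the gas phase, energies are told in electronic energy and a barrier is measured from the complex of the two partners, save where something else is named. The transition state computed for this step is the exo one; the endo one lies lower in energy. The step as a whole comes to a reaction energy of -22.7 kcal/mol between the minima at the two ends of the path, in electronic energy at ωB97M-V/def2-TZVP//B3LYP-D3(BJ)/def2-SVP in the gas phase. On the way there, the calculation gives a barrier that comes to 14.7 kcal/mol above the complex of the two partners, in electronic energy at ωB97M-V/def2-TZVP//B3LYP-D3(BJ)/def2-SVP in the gas phase. The blind forecast of 11.5 kcal/mol for the barrier in electronic energy above the complex of the two partners at ωB97M-V/def2-TZVP//B3LYP-D3(BJ)/def2-SVP in the gas phase came out 3.2 kcal/mol too low.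

What does it cost to bend the partners into their shapes at the transition state? Partner A takes an electronic distortion energy of partner A of 15.0 kcal/mol at B3LYP-D3(BJ)/def2-SVP in the gas phase. Partner B takes an electronic distortion energy of partner B of 11.5 kcal/mol at B3LYP-D3(BJ)/def2-SVP in the gas phase. Against these stands an electronic interaction energy of -26.9 kcal/mol between the two distorted partners at the transition state at B3LYP-D3(BJ)/def2-SVP in the gas phase.

How do the frontier orbitals of the two partners face each other? The gap from the HOMO of partner B to the LUMO of partner A at B3LYP-D3(BJ)/def2-SVP, 7.6 eV, is larger than the gap from the HOMO of partner A to the LUMO of partner B at B3LYP-D3(BJ)/def2-SVP, 3.1 eV.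

How much charge has crossed between the partners? Bond orders are Wiberg bond orders in the IAO basis and charges are IAO charges, at B3LYP-D3(BJ)/def2-SVP. Partner A has given up 0.10 e of charge at the transition state, and partner B has taken up 0.10 e of charge at the transition state.

How far have the bonds come at the saddle point? The forming pair shows C1-C7 with a bond order of 0.45 at the transition state and O8-C6 with a bond order of 0.39. Among the bonds already present in the partners, the structure shows C1-N5 with a bond order of 1.33, C7-C6 with a bond order of 1.33 and N5-O8 with a bond order of 1.21. C1-C7 stands at 46% of its change in bond order, and O8-C6 stands at 39% of its change in bond order. On average the two forming bonds stand at 43% of their change in bond order, with a synchronicity of 0.92 at the transition state. The blind forecast that the transition state would be early does not hold: this is a central transition state.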